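Look at what sits on the reacting atoms: in `C=C[C:6](C(=O)OC)=[N+:3]=[N-:1]` the diazo carbon C6 carries a vinyl group and a methyl ester group, and in `FC(F)[C:7]#[CH:8]` the alkyne carbon C7 carries a difluoromethyl group while its neighbour C8 carries a hydrogen; the drawn product is `C=C[C@:6]1(C(=O)OC)[N:3]=[N:1][CH:8]=[C:7]1C(F)F`. The step drawn here, read from left to right, is a 1,3-dipolar cycloaddition of a diazo compound to an alkyne. On the left, C6 is double-bonded to N3, which holds the formal plus charge, and N3 is double-bonded to the end nitrogen N1, which holds the formal minus charge. C7 and C8 share a triple bond. On the right stands a single molecule, a five-membered ring with its two nitrogens side by side. The new bonds are C6-C7 and N1-C8: the diazo carbon joins the alkyne carbon with the difluoromethyl group, and the end nitrogen joins the alkyne carbon with the hydrogen. No bond breaks outright. C6-N3 drops to a single bond, C7-C8 drops to a double bond, and both formal charges are gone. C6 now has four different neighbours, N3, C7, the vinyl group and the ester group, and the product is drawn as one mirror form at that carbon. Each reaction energy is taken between the separate, relaxed molecules of the two sides; the comparison is of electronic energies in the gas phase; one set of geometries, optimised at B3LYP-D3(BJ)/def2-SVP, serves both levels. At B3LYP/def2-SVP this step's reaction energy is -35.7 kcal/mol; at B3LYP-D3(BJ)/def2-SVP it is -43.5 kcal/mol: the reaction energy shifts by -7.8 kcal/mol. Over 479 counted steps of this class, the same change of level shifts the reaction energy by -7.3 kcal/mol in the median, by -9.5 kcal/mol to -5.5 kcal/mol in eight of ten; this step, one of those counted, lies inside that span. For a further step in this class, the estimate of the reaction energy at B3LYP-D3(BJ)/def2-SVP is the value at B3LYP/def2-SVP less 7.3 kcal/mol; 2.2 kcal/mol is the margin, as far as that span reaches from the median; such a margin covers the move from one level to the other and says nothing of the error left at the second. Worked on this step, -35.7 kcal/mol less 7.3 kcal/mol makes -43.0 kcal/mol; the value computed at B3LYP-D3(BJ)/def2-SVP is -43.5 kcal/mol; the difference, 0.5 kcal/mol, is inside the margin.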